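`Brc1ccc([C@@H:6]2[CH:9]=[CH:2][CH:1]=[CH:4]2)cc1`

Question: for the shift of H6 from C6 to C4 in `Brc1ccc([C@@H:6]2[CH:9]=[CH:2][CH:1]=[CH:4]2)cc1`, how high is the barrier, how long are the two bonds to H6 at the transition state, and where along the path does that transition state lie?

The forecaster could see the drawn structures, the list of bonds that change, and the method and medium to be used. It could see no energy, no length and no bond order from the calculation.

The structures say this much. In the reactant the bromophenyl group and H6 both sit on C6, the one saturated carbon of a five-membered ring. In the product `Brc1ccc([C:6]2=[CH:9][CH:2]=[CH:1][CH2:4]2)cc1` the saturated carbon is C4, and it now carries H6. H6-C6 breaks and H6-C4 forms. C6-C9 rises to a double bond and C2-C1 rises to a double bond. C9-C2 drops to a single bond and C1-C4 drops to a single bond. The aryl group stays on C6 throughout.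

The forecaster pictured H6 bridging C6 and C4 in a cyclic, six-electron shift. It reasoned that the aryl group is cut off from the diene in the reactant and would be conjugated with it in the product. The forecaster concluded that the product should be the more stable side, so the transition state should lean toward the reactant. For the barrier, the forecaster thought of the unsubstituted ring as its reference and expected the aryl group to take something off that value by delocalising whatever character develops at C6 as H6 leaves. The bromine was thought to change this hardly at all. For the geometry, the forecaster assumed a roughly symmetric bridge as the starting point. It reasoned that a reactant-like saddle point should keep the breaking bond somewhat shorter than the forming one.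

Now the geometry. The bond that breaks starts with H6-C6 at 1.11 Å at the reactant end of the path, and the optimised saddle point has H6-C6 at 1.29 Å at the transition state. The forecast of 1.38 Å for H6-C6 was 0.09 Å too long, which counts as a hit. The new bond appears there as H6-C4 at 1.34 Å, on its way to H6-C4 at 1.11 Å at the product end of the path. For this second distance, the blind forecast of 1.46 Å for H6-C4 at the transition state was 0.12 Å too long, which counts as a hit.

The energy comes next, and it needs a convention: unless something else is named, an energy here is an electronic energy at ωB97M-V/def2-TZVP on geometries from B3LYP-D3(BJ)/def2-SVP in the gas phase, and a barrier is counted from the reactant at its lowest located minimum. From reactant to saddle point the calculation finds a barrier in electronic energy above the reactant at its lowest located minimum at ωB97M-V/def2-TZVP//B3LYP-D3(BJ)/def2-SVP in the gas phase that comes to 24.3 kcal/mol. The blind forecast of 23.0 kcal/mol for the barrier in electronic energy above the reactant at its lowest located minimum at ωB97M-V/def2-TZVP//B3LYP-D3(BJ)/def2-SVP in the gas phase was 1.3 kcal/mol too low, which counts as a hit. Across the whole step the computed balance is a reaction energy of -4.9 kcal/mol in electronic energy between the separate, relaxed molecules of the two sides at ωB97M-V/def2-TZVP//B3LYP-D3(BJ)/def2-SVP in the gas phase.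

What remains is the place of the saddle point along the path, and that is read from bond orders. A word on definitions: the bond orders are of Wiberg's kind, in the IAO basis and the charges are IAO charges, at B3LYP-D3(BJ)/def2-SVP. The two bonds to the migrating hydrogen show a bond order of 0.46 for H6-C6 at the transition state and a bond order of 0.41 for H6-C4. In terms of progress, H6-C6 has made 49% of its change in bond order, and H6-C4 has made 44% of its change in bond order. Around the ring, the carbon skeleton has a bond order of 1.29 for C6-C9, a bond order of 1.50 for C9-C2 and a bond order of 1.42 for C2-C1. The remaining ring bond that changes carries a bond order of 1.41 for C1-C4. All six changes give a synchronicity of 0.94 at the transition state, and the path runs in one stage. For the pair of bonds to H6, the two forming and breaking bonds have made 47% of their change in bond order on average at the transition state. As to position, the blind forecast that the transition state would be early does not hold: this is a central transition state.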